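What sits on the reacting atoms? The reaction as drawn is `C[C:3]1=[CH:2]C[CH:9]=[CH:5]1.FC[CH:8]=[O:7]>>C[C:3]1=[CH:5][C@@H:9]2C[C@H:2]1[O:7][C@H:8]2CF`. A methyl group stands on C3 of the five-membered ring, a methylene lies between C2 and C9, and a fluoromethyl group stands on C8, the carbonyl carbon that carries O7. Which bonds must change? Two bonds must form, C9-C8 and C2-O7. C9-C5, C3-C2 and C8-O7 each drop to a single bond, and C5-C3 rises to a double bond.

The step drawn here, read from left to right, is a hetero-Diels-Alder reaction of a diene with a heterodienophile.

How high should the climb be? The forecaster reasoned that a carbonyl is a much poorer dienophile than an activated alkene. It reasoned that the carbon-oxygen pi bond is strong and polarized. The forecaster thought that the methyl group on C3 gives the diene a push. It expected the fluoromethyl group to make C8 more electrophilic. The locked ring should cost little in conformation. The forecaster expected a barrier above that of an all-carbon cycloaddition of this diene. And what of the whole step? The forecaster reasoned that two sigma bonds replace two pi bonds. It expected the lost carbon-oxygen pi bond and the bridged ring to leave the step clearly downhill, yet less so than a carbon-carbon cycloaddition.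

A number needs its terms: energies are given in electronic energy at ωB97M-V/def2-TZVP//B3LYP-D3(BJ)/def2-SVP in the gas phase and a barrier is counted from the separated molecules, unless something else is named. The transition state computed for this step is the exo one; the endo one lies lower in energy. For the saddle point, the calculation has an 18.3 kcal/mol barrier at ωB97M-V/def2-TZVP//B3LYP-D3(BJ)/def2-SVP in the gas phase, in electronic energy, above the separated molecules. The blind forecast of 23.0 kcal/mol for the barrier in electronic energy above the separated molecules at ωB97M-V/def2-TZVP//B3LYP-D3(BJ)/def2-SVP in the gas phase proved 4.7 kcal/mol too high.

Is that the barrier, though? Each kind of energy has to be asked in turn. With zero-point energy the count comes to a 21.0 kcal/mol barrier at ωB97M-V/def2-TZVP//B3LYP-D3(BJ)/def2-SVP in the gas phase, in electronic energy with zero-point energy, above the separated molecules. Enthalpy is the next question, and it brings a 20.0 kcal/mol barrier at ωB97M-V/def2-TZVP//B3LYP-D3(BJ)/def2-SVP in the gas phase, in enthalpy, above the separated molecules. Free energy with harmonic modes stands at a 34.0 kcal/mol barrier at ωB97M-V/def2-TZVP//B3LYP-D3(BJ)/def2-SVP in the gas phase, in free energy (harmonic, 1 atm), above the separated molecules. Treating the low modes after Grimme gives a 34.3 kcal/mol barrier at ωB97M-V/def2-TZVP//B3LYP-D3(BJ)/def2-SVP in the gas phase, in free energy (low modes after Grimme, 1 atm), above the separated molecules.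

One more choice remains open. A standard state is the reference pressure or concentration at which every species is taken when its free energy is counted, a gas at a fixed pressure or a dissolved species at a fixed molarity. On the molar state the same treatment has a 32.4 kcal/mol barrier at ωB97M-V/def2-TZVP//B3LYP-D3(BJ)/def2-SVP in the gas phase, in free energy (low modes after Grimme, 1 M), above the separated molecules.

And from where does the count begin? The calculation also shows a 24.5 kcal/mol barrier at ωB97M-V/def2-TZVP//B3LYP-D3(BJ)/def2-SVP in the gas phase, in electronic energy, above the complex of the two partners. The same complex, taken in free energy with the low modes after Grimme, carries a 27.4 kcal/mol barrier at ωB97M-V/def2-TZVP//B3LYP-D3(BJ)/def2-SVP in the gas phase, in free energy (low modes after Grimme, 1 atm), above the complex of the two partners.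

Where does the step lead? The path ends with a -9.2 kcal/mol reaction energy at ωB97M-V/def2-TZVP//B3LYP-D3(BJ)/def2-SVP in the gas phase, in electronic energy, between the minima at the two ends of the path. The path also carries a -5.0 kcal/mol reaction energy at B3LYP-D3(BJ)/def2-SVP in the gas phase, in electronic energy, between the minima at the two ends of the path. The step has a -14.9 kcal/mol reaction energy at ωB97M-V/def2-TZVP//B3LYP-D3(BJ)/def2-SVP in the gas phase, in electronic energy, between the separate, relaxed molecules of the two sides. The blind forecast of -15.0 kcal/mol for the reaction energy in electronic energy between the separate, relaxed molecules of the two sides at ωB97M-V/def2-TZVP//B3LYP-D3(BJ)/def2-SVP in the gas phase proved 0.1 kcal/mol too low, which counts as a hit.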